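The question is how far along its path the saddle point of the step `C[C:3]1=[C:4](C2CCCC2)[CH2:5][C:1](=[O:2])[CH2:8]1>>C[C:3]([C:4](C1CCCC1)=[CH2:5])=[CH2:8].[C-:1]#[O+:2]` lies, and where that places the step among others of its class.

C5-C1 and C8-C1 have to be broken, while C5-C4, C3-C8 and C1-O2 have to gain bond order and C4-C3 has to give it up.

As drawn, from left to right, this step is a cheletropic loss of carbon monoxide from a cyclic ketone to a diene.

The reactant `C[C:3]1=[C:4](C2CCCC2)[CH2:5][C:1](=[O:2])[CH2:8]1` has a five-membered ring of carbon atoms, which runs C1, C5, C4, C3, C8 and back to C1. C1 is the carbonyl carbon: it carries O2 by a drawn double bond, and its other two neighbours are C5 and C8. Those two are methylene carbons, each with two hydrogens and no other group. They link C1 to the two ends of the ring's carbon-carbon double bond, C4 and C3. That double bond is where the substituents sit. C3 bears a methyl group and C4 bears a cyclopentyl group, joined through one ring carbon; no atom of that second ring is labelled, and none of its bonds changes in this step. The two sides of the ketone therefore differ as drawn: C5 is attached to the carbon with the cyclopentyl group, C8 to the carbon with the methyl group.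

C5-C1 and C8-C1 are the two bonds that hold C1 in the ring, so breaking them releases C1 and O2 as one unit, `[C-:1]#[O+:2]`, in which C1-O2 is drawn as a triple bond. What stays behind is an open chain of four carbons, C5, C4, C3 and C8, in `C[C:3]([C:4](C1CCCC1)=[CH2:5])=[CH2:8]`. In it C5-C4 rises to a double bond, C3-C8 rises to a double bond, and C4-C3 drops to a single bond. C5 and C8 are now the methylene ends of the diene, and the methyl group on C3 and the cyclopentyl group on C4 stay on the two inner carbons. The count closes: eleven carbon atoms in the reactant, ten in the diene, one in the carbon monoxide. One molecule goes in and two come out, in the same step.

Energies are electronic, at B3LYP-D3(BJ)/def2-SVP in the gas phase, counted from the minimum at the reactant end of the path; how far a bond has come means the share made of its change in Wiberg bond order between the path's two ends. 56.4 kcal/mol up to the saddle point, +30.6 kcal/mol from end to end of the path. The saddle point has C5-C1 at 2.09 Å (bond order 0.42) and C8-C1 at 2.13 Å (bond order 0.40). The 333 steps of its class, computed alike, have a median of 58% for how far the two breaking bonds have come at the saddle point, and eight of ten lie between 56% and 60%; here it is 58% on the mean: this step lies inside that span. Halved at the median of their reaction energies, +28.4 kcal/mol, these steps show a median of 57% at the saddle points of the less uphill half and of 58% in the other half: within a point of each other: in this class the two halves do not part; this step is of the more uphill half. Three classes computed alike, in the order of their median reaction energies, each with that median and with the median of how far the bonds have come at its saddle points: a retro-Diels-Alder loss of dinitrogen from the bicyclic adduct of an azine and an alkene, 196 steps: -35.2 kcal/mol, 39%; a cycloreversion of a primary ozonide to a carbonyl oxide and a carbonyl compound, 32 steps: -10.1 kcal/mol, 54%; this step's class, 333 steps: +28.4 kcal/mol, 58%. Within 2 points of the median of this step's class: there lie eight of ten or more of its steps, and so much a next step of the class has to allow for. On the same geometries the more reliable ωB97M-V/def2-TZVP gives this step a reaction energy of +26.0 kcal/mol. At ωB97M-V/def2-TZVP the median reaction energy for this step's class would be about +24 kcal/mol in place of +28.4 kcal/mol.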